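`c1ccc([CH:2]2[CH:1]=[CH:9][CH:3]=[CH:8]2)cc1>>c1ccc([C:2]2=[CH:1][CH:9]=[CH:3][CH2:8]2)cc1`

`FC(F)(F)[CH:2]1[CH:1]=[CH:9][CH:3]=[CH:8]1>>FC(F)(F)[C:2]1=[CH:1][CH:9]=[CH:3][CH2:8]1`

The pair shown is made of two reactions of a single class: from left to right as drawn, a [1,5]-sigmatropic hydrogen shift each time.

One change separates the two structures: the group on C2 is a phenyl group in the phenyl member and a trifluoromethyl group in the trifluoromethyl member. The ring atoms and their labels are the same in both members. Left-hand side: a five-membered carbon ring with two double bonds and one saturated ring carbon. That saturated carbon is C2, carrying H2 and the group, and the double bonds are C1-C9 and C3-C8. Right-hand side: the saturated ring carbon is C8, a methylene end that carries the former H2, and C2 is a doubly bonded ring carbon with the group as its only substituent. New on the right: H2-C8 forms. Gone from the left: H2-C2 breaks. In the ring, C2-C1 rises to a double bond and C9-C3 rises to a double bond, while C1-C9 drops to a single bond and C3-C8 drops to a single bond. Note for later: the changed group sits directly on an atom whose bonds change, on each side. On the left, C2 is the carbon bonded to H2. On the right, C2 is one end of the C2-C1 double bond and the ring neighbour of C8, the carbon bonded to H2.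

Reactants and products keep the structures optimised at B3LYP-D3(BJ)/def2-SVP, where their harmonic frequencies are computed as well; right-hand side less left-hand side, taken between the reactant and the product, each at its lowest located minimum: that is either member's reaction energy; the reaction energies compared come from the single level B3LYP-D3(BJ)/def2-SVP, for the gas phase; lower means further towards the negative; at 1.0 kcal/mol or less apart, two reaction energies are too close to call; free energy is meant at 298.15 K, with each molecule as an ideal gas at 1 atm.

The phenyl member has a reaction energy of -7.4 kcal/mol in electronic energy, the trifluoromethyl member one of -2.3 kcal/mol: a difference of 5.1 kcal/mol, and the phenyl member lies lower.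

In free energy, -7.3 kcal/mol is computed as the reaction energy of the phenyl member, -2.9 kcal/mol as that of the trifluoromethyl member: the phenyl member is lower in reaction energy by 4.4 kcal/mol.

The difference, the trifluoromethyl member's reaction energy less the phenyl member's, is what a formal exchange would cost or give: the trifluoromethyl member's reaction forwards together with the phenyl member's backwards.

Between electronic energy and free energy the shifts in reaction energy are +0.1 kcal/mol for the phenyl member, -0.6 kcal/mol for the trifluoromethyl member: the difference goes from +5.1 kcal/mol to +4.4 kcal/mol, a change of 0.7 kcal/mol.

For 146 pairs from 105 reactions of the class, 0.4 kcal/mol is the median size of a difference's change, 0.4 kcal/mol that of a reaction energy's shift; in eight pairs out of ten the change is 0.8 kcal/mol or less; of 81 pairs with a lower member in electronic energy, that member is still the lower in free energy in 66, the other one in none, and the call is too close in 15; this pair is part of that count.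

If the pair is a new one of this class, the difference in electronic energy serves as the estimate in free energy, to within 0.8 kcal/mol eight times out of ten; the lower member stays the lower in 66 of 81 pairs that can be ranked; single reaction energies are shifted no more than differences in this class: 0.4 kcal/mol against 0.4 kcal/mol in the median; the accuracy of the harmonic treatment is not what these counts test.

In this pair the difference changes by 0.7 kcal/mol, within the rule's 0.8 kcal/mol; in electronic energy as in free energy, the lower reaction energy belongs to the phenyl member.

How often such an estimate holds was counted on some computed cases of the class; for further cases it may hold less often.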